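In `[H]/[N:7]=[CH:8]/[C:2](C)=[C:5]=C.[H]/N=[CH:1]\N>>[H]/N=[C:1](\N)[C:5](=C)/[C:2](C)=[CH:8]\[NH2:7]`, C1-C5 and N7-H1 have to be made and C1-H1 has to be broken. The bonds that change in this step: a carbon-carbon bond forms, a hydrogen-nitrogen bond forms, a carbon-hydrogen bond breaks, a carbon-carbon single bond becomes a double bond, a carbon-carbon double bond becomes a single bond and a carbon-nitrogen double bond becomes a single bond; the members of its class, steps that start from two molecules, drawn from a public data set and recomputed here, share this pattern. The sorting looks at the changing bonds and at which of them share an atom, at nothing beyond in the molecules; the members hold up to 9 non-hydrogen atoms. The molecule `[H]/[N:7]=[CH:8]/[C:2](C)=[C:5]=C` is an allene: C5 is its central carbon, doubly bonded to C2 on one side and to a methylene carbon on the other. C2 carries a methyl group and C8, and C8, which bears one hydrogen, is the carbon of an imine whose nitrogen, N7, also bears one hydrogen. The atoms N7, C8, C2 and C5 lie in a row, bonded in that order, and neither C2 nor C5 bears a hydrogen. Its partner `[H]/N=[CH:1]\N` is formamidine: C1 carries H1, an imino nitrogen and an amino nitrogen. H1 leaves C1 and binds to N7 at one end of the row, and C1 binds to C5 at the other end. Within the row, N7-C8 drops to a single bond, C2-C8 rises to a double bond and C5-C2 drops to a single bond. At the saddle point the reacting atoms C1, C5, C2, C8, N7 and H1 form a ring of six atoms. In the product, C1 bears C5 where it bore H1, and N7, now with two hydrogens, is an amino nitrogen on C8. Gas phase, electronic energies, barriers from the separated molecules; the geometries come from B3LYP-D3(BJ)/def2-SVP. The barrier of this step: 38.8 kcal/mol at B3LYP/def2-SVP; 31.3 kcal/mol at B3LYP-D3(BJ)/def2-SVP; the move, -7.5 kcal/mol. Its class, 51 steps computed alike, has a median of -6.1 kcal/mol for that change, with eight of ten from -7.5 kcal/mol to -5.0 kcal/mol: this step lies at the lower edge of that span. For a next step of this class computed alike, add the class's median to its barrier at B3LYP/def2-SVP and allow 1.4 kcal/mol either way for the barrier at B3LYP-D3(BJ)/def2-SVP: in the class itself that held for eight of ten or more of the steps. This step's own two misses: 7.5 kcal/mol with nothing added, 1.4 kcal/mol with the median added (32.7 kcal/mol against 31.3 kcal/mol); the second is within the allowance. The 51 steps counted include this step.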